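`CO[C:9]1=[N:7][C@@H:5]([Si](C)(C)C)[CH2:2]1`

C2-C5, C2-C9, N7-C5 and C9-N7 are the bonds that have to change in `CO[C:9]1=[N:7][C@@H:5]([Si](C)(C)C)[CH2:2]1>>CO[C:9](/[N:7]=[CH:5]\[Si](C)(C)C)=[CH2:2]`. As drawn, from left to right, this step is a four-electron ring opening of a 1-azetine.

The left side is a ring of four atoms: C2, C5, N7 and C9, with C9 joined back to C2. C9 carries a methoxy group and is tied to N7 by the one double bond of the ring. N7 carries nothing beyond its two ring bonds. C5 carries one hydrogen and a trimethylsilyl group, and it is the one stereocentre drawn in the molecule. C2 is a plain methylene with two hydrogens, sitting between C5 and C9. The bond that has to go therefore joins that methylene to the carbon bearing silicon.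

Now the changes, one bond at a time. C2-C5 breaks, and that opens the ring. C2-C9 rises to a double bond. N7-C5 rises to a double bond. C9-N7 drops to a single bond. No new connection between atoms appears anywhere: every atom on the right is bonded to the same neighbours as on the left, minus that one link between C2 and C5. No hydrogen moves either, so the product is an isomer of the reactant.

On the right stands an open chain running C2, C9, N7, C5. C2 is now a methylene end, doubly bonded to C9. C9 sits inside the chain with its methoxy group still on it, and it is singly bonded to N7. N7 is doubly bonded to C5. C5 ends the chain, with its hydrogen and its trimethylsilyl group still in place, and it is a stereocentre no longer. So the methoxy group sits on a reacting atom at the middle of the chain, and the silyl group sits on the reacting atom at its far end.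

How high is the climb for this opening, and how far has C2-C5 gone at the top of it?

At B3LYP-D3(BJ)/def2-SVP in the gas phase: electronic energies, counted from the minimum at the reactant end of the path; a bond's progress is the share made of its change in Wiberg bond order between the path's two ends. The barrier comes to 33.4 kcal/mol, the reaction energy to +5.8 kcal/mol. At the saddle point C2-C5 measures 2.19 Å (bond order 0.55). There the breaking bond has come 47% of its way; in its class, 284 steps computed alike, the median is 46% and eight of ten lie between 44% and 50%: this step lies inside that span. Up to a reaction energy of -6.2 kcal/mol, their median, these steps make up the more downhill half, with saddle points at a median of 45%; the other half at 47%: in this class the bonds have come less far at the saddle points of the more downhill steps; this step is of the less downhill half. Three classes computed alike, in the order of their median reaction energies, each with that median and with the median of how far the bonds have come at its saddle points: 166 steps of the kind a 1,3-dipolar cycloaddition of a nitrile ylide to an alkene: -61.9 kcal/mol, 23%; 209 steps of the kind a four-electron ring opening of a 2H-oxete: -27.6 kcal/mol, 48%; this step's own class, 284 steps: -6.2 kcal/mol, 46%. On a next step of this step's class allow for 4 points to either side of the class's median: eight of ten or more of its steps lie within that; less far the more downhill that next step is. At the more reliable ωB97M-V/def2-TZVP the median reaction energy for the 1,3-dipolar cycloaddition of a nitrile ylide to an alkene would be about -70 kcal/mol in place of -61.9 kcal/mol.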